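Student: What does this nitrone do with this imine, and how high is the barrier of the step?

Tutor: Begin with the groups on the reacting atoms in `C=C/[CH:5]=[N+:6](/C)[O-:1].COC[N:2]=[CH2:4]>>C=C[C@H:5]1[N:6](C)[O:1][CH2:4][N:2]1COC`. The step drawn here, read from left to right, is a 1,3-dipolar cycloaddition of a nitrone to an imine. In the nitrone, C5 carries a vinyl group and one hydrogen and is doubly bonded to N6. N6 carries a methyl group and the positive charge, and O1, singly bonded to N6, carries the negative charge. In the imine, N2 carries a methoxymethyl group and is doubly bonded to C4, a methylene end.

Two bonds form: C5-N2 joins one end of the nitrone to the imine nitrogen, and O1-C4 joins the other end to the methylene carbon. C5-N6 drops to a single bond, and N2-C4 drops to a single bond. What is new in the product is a five-membered ring that holds both new bonds and carries neither formal charge. C4 now bears O1 and N2, and C5 is a stereocentre bearing N2.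

The two barriers are taken from the separated molecules; one level serves throughout, B3LYP-D3(BJ)/def2-SVP in the gas phase, for geometries and harmonic frequencies too; in this class two molecules meet at the saddle point. The path computed for this step runs through the exo saddle point. Zero-point energy is what a molecule's vibrations keep at absolute zero; a barrier takes in its change from starting point to saddle point. This step has an electronic barrier of 12.4 kcal/mol; with zero-point energy it stands at 14.0 kcal/mol: a correction of +1.6 kcal/mol. Among 64 steps of this class the correction runs from +1.6 kcal/mol to +2.2 kcal/mol in four cases of five, with +2.0 kcal/mol as its median; the step told here lies at the lower end of that range. To estimate a further step of this class, add 2.0 kcal/mol to its electronic barrier and expect to be within 0.4 kcal/mol, as for at least four in five counted steps. Applied here the rule yields 14.4 kcal/mol, the calculation 14.0 kcal/mol; that leaves 0.4 kcal/mol, which is inside the margin.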